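One bond has to be made and one broken in `CC(C)C[C@@H:3]([CH:9]=[CH2:5])[O:7][C:2]#[N:6]>>CC(C)C/[CH:3]=[CH:9]\[CH2:5][N:6]=[C:2]=[O:7]`. N6-C5 forms. O7-C3 breaks. As drawn, from left to right, this step is a [3,3]-sigmatropic rearrangement of an allylic cyanate or thiocyanate to an isocyanate or isothiocyanate. The reactant is an open-chain molecule with a single stereocentre, C3. This carbon bears four different substituents: a hydrogen, an isobutyl group, a vinyl group through C9, and the oxygen O7. C9 carries one hydrogen and is doubly bonded to C5, the methylene end of the vinyl group, which has two hydrogens. O7 has two neighbours, C3 and C2, each by a single bond. C2 belongs to the cyano group: it is joined to N6 by a triple bond, and N6 bears no further atom. N6 and C5 share no bond in the reactant; they stand at the two ends of a chain of six atoms, N6, C2, O7, C3, C9 and C5. Besides the two bonds named, four others in that chain change order. C2-O7 rises to a double bond, N6-C2 drops to a double bond, C3-C9 rises to a double bond, and C9-C5 drops to a single bond. No bond of the isobutyl group changes, and the group stays on C3. At the saddle point, the reacting atoms N6, C2, O7, C3, C9 and C5 form a ring of six atoms. The product has no stereocentre: C3, still bearing its hydrogen and the isobutyl group, is joined to C9 by a new double bond, drawn cis. C5 keeps its two hydrogens and is now bound to N6, and N6, C2 and O7 make up the isocyanate group, in which C2 carries two double bonds and O7 is terminal. B3LYP-D3(BJ)/def2-SVP, gas phase, for energies, geometries and harmonic frequencies alike; in this class one molecule passes through the saddle point, and both barriers count from the reactant at its lowest located minimum. Vibrations keep half a quantum each even at absolute zero: the zero-point energy; its change on the way to the saddle point goes into the barrier. 15.1 kcal/mol in electronic energy, 14.3 kcal/mol with zero-point energy: a correction of -0.8 kcal/mol. Four in five of 168 counted reactions of the class show a correction from -1.4 kcal/mol to -0.6 kcal/mol, median -0.9 kcal/mol. What to try on a further reaction of the class: take off 0.9 kcal/mol, allow a margin of 0.5 kcal/mol; at least four cases in five stayed inside that. Here: 15.1 kcal/mol less 0.9 kcal/mol leaves 14.2 kcal/mol, against 14.3 kcal/mol computed: 0.1 kcal/mol apart, inside the margin.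

How often such an estimate holds was counted on some computed cases of the class; for further cases it may hold less often.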